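The first thing to see in `C[Si:7](C)(C)[N:4]1CC[C@@H](C(F)(F)F)[C:2]1=[O:8]>>C[Si:7](C)(C)[O:8][C:2]1=[N:4]CC[C@H]1C(F)(F)F` is one silyl group changing its seat between two heteroatoms. As drawn, from left to right, this step is a 1,3-shift of a silyl group from nitrogen to oxygen. On the left, C2 carries a double bond to O8 and a single bond to the ring nitrogen N4, and Si7 sits on N4. On the right, Si7 sits on O8. Si7-O8 forms and Si7-N4 breaks, while N4-C2 rises to a double bond and C2-O8 drops to a single bond. The trifluoromethyl group stands on the ring carbon next to C2, and Si7 keeps its three methyl groups throughout.

The forecaster reasoned that N4 and O8 stand on either side of C2, so that silicon could reach the oxygen through a cyclic transition state. It pictured Si7 as roughly trigonal bipyramidal. It mistakenly supposed that N4 and O8 would take the two apical positions and the three methyl groups would lie equatorial, though so small a ring holds N4 and O8 too close together for both to be apical. The forecaster reasoned that the amide unit already puts negative charge on O8 and partly delocalises the lone pair of N4. O8 should therefore be a ready nucleophile toward silicon, and N4 should be a weakly held partner. The forecaster argued that the trifluoromethyl group would draw electron density away through the bonds. That pull should make O8 a slightly poorer donor, and the forecaster mistakenly thought that it should leave N4 less willing to hold negative character, though such a pull in fact stabilises negative charge. The forecaster expected this group to add to the barrier and to leave the mechanism unchanged. It judged that a silyl migration of this kind would have an attainable barrier. Both supposedly apical bonds were expected to be stretched well beyond their normal lengths. The forecaster reasoned that the two partial bonds should be comparably stretched and that the step should be only mildly exergonic. From these two points it inferred a central transition state.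

Energies are given in free energy (harmonic, 1 M) at PBE0-D3(BJ)/def2-TZVP//B3LYP-D3(BJ)/def2-SVP in the gas phase, unless something else is named, and a barrier is counted from the reactant at its lowest located minimum. The climb from the reactant comes out in the calculation as a 25.7 kcal/mol barrier in free energy (harmonic, 1 M) above the reactant at its lowest located minimum at PBE0-D3(BJ)/def2-TZVP//B3LYP-D3(BJ)/def2-SVP in the gas phase. The blind forecast of 27.0 kcal/mol for the barrier in free energy (harmonic, 1 M) above the reactant at its lowest located minimum at PBE0-D3(BJ)/def2-TZVP//B3LYP-D3(BJ)/def2-SVP in the gas phase came out 1.3 kcal/mol too high, which counts as a hit. The path has a single stage.

The geometry along that path comes next. The optimised structures have Si7-N4 measuring 1.80 Å at the reactant end of the path and Si7-N4 measuring 2.09 Å at the transition state. The forecast of 2.15 Å for Si7-N4 came out 0.06 Å too long, which counts as a hit. The contact to oxygen appears as Si7-O8 measuring 2.05 Å. The forecast of 2.05 Å for Si7-O8 came out exactly right, which counts as a hit. The path ends with Si7-O8 measuring 1.73 Å at the product end of the path.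

How far have the bonds come at the saddle point? The bond orders are of Wiberg's kind, in the IAO basis and the charges are IAO charges, at B3LYP-D3(BJ)/def2-SVP. The two bonds at silicon appear as Si7-O8 with a bond order of 0.37 at the transition state and Si7-N4 with a bond order of 0.43. The two bonds at carbon appear as N4-C2 with a bond order of 1.52 and C2-O8 with a bond order of 1.36. Si7-O8 has covered 54% of the way to its product bond order, and Si7-N4 has covered 45% of the way to its product bond order. On average the two forming and breaking bonds stand at 49% of their change in bond order. The blind forecast that the transition state would be central holds: the transition state is central.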